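How far along its path does the saddle point of this step lie, and where does that place it among the steps of its class?

At the reactant end of the path, before any bond has started to change, the molecule is an open-chain conjugated diene with a pyridine ring on a saturated carbon. Its structure is `C[C@H:3](c1ccncc1)/[CH:2]=[CH:7]\[CH:8]=[CH2:6]`, and the structure at the other end of the path is `C/[C:3](c1ccncc1)=[CH:2]/[CH:7]=[CH:8]\[CH3:6]`. The step drawn here, read from left to right, is a [1,5]-sigmatropic hydrogen shift.

Read as a chain, the reacting carbons are C3, C2, C7, C8 and C6, five atoms in a row, with H3 on C3 at one end of the row. In the reactant, C3 is the saturated carbon. It bears H3, a methyl group, the pyridine ring, joined through the ring carbon opposite the nitrogen, and C2: four different groups, drawn as a stereocentre. C2 and C7 are joined by a double bond, drawn with C3 and C8 on the same side of it. C7 and C8 are joined by a single bond, and C8 and C6 by a double bond. C2, C7 and C8 each carry one hydrogen, and C6 is a methylene end with two hydrogens.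

H3 moves from C3 to C6, the other end of the row. H3-C6 forms as a new bond, and H3-C3 breaks. These are the one bond made and the one bond lost; the four carbon-carbon bonds of the chain stay in place and change their order. C3-C2 rises to a double bond, C2-C7 drops to a single bond, C7-C8 rises to a double bond, and C8-C6 drops to a single bond.

In the product, C3 is an alkene carbon bearing the methyl group and the pyridine ring, with the ring on the same side of the new double bond as C7. C6, now holding the former H3, is a methyl group on C8, and C2 and C6 are drawn on the same side of the double bond between C7 and C8. The pyridine ring has no bond on the list of changes, and neither structure bears a formal charge.

Energies are electronic, at B3LYP-D3(BJ)/def2-SVP in the gas phase, counted from the minimum at the reactant end of the path; how far a bond has come means the share made of its change in Wiberg bond order between the path's two ends. 30.7 kcal/mol is the barrier, -6.7 kcal/mol the reaction energy. The saddle point has H3-C6 at 1.44 Å (bond order 0.46) and H3-C3 at 1.45 Å (bond order 0.44). The 508 steps of its class, computed alike, have a median of 49% for how far the two forming and breaking bonds have come at the saddle point, and eight of ten lie between 47% and 51%; here it is 50% on the mean: this step lies at the upper edge of that span, within a point of its end. Cut in two at their median reaction energy, -3.4 kcal/mol, these steps stand so: the half with the lower reaction energies has its saddle points at a median of 49%, the other half at 50%: within a point of each other: in this class the two halves do not part; this step is of the half with the lower reaction energies. Three classes, computed alike and ordered by their median reaction energies, each with that median and, behind it, the median of how far the bonds have come at its saddle points: a 1,3-dipolar cycloaddition of a nitrile ylide to an alkene, 166 steps: -61.9 kcal/mol, 23%; a 1,3-dipolar cycloaddition of an azimine to an alkene, 45 steps: -26.9 kcal/mol, 39%; this step's class, 508 steps: -3.4 kcal/mol, 49%. A next step of this step's class has 2 points to allow for around the class's median: eight of ten or more of its steps keep within that. At the more reliable ωB97M-V/def2-TZVP the median reaction energy for the 1,3-dipolar cycloaddition of a nitrile ylide to an alkene would be about -70 kcal/mol in place of -61.9 kcal/mol.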